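On seeing the two structures, the forecaster pictured a cycloaddition in which a three-atom unit of one molecule would close onto the double bond of the other in a single event. The drawn structures supply the frame for that thought: partner A is `[N-:1]=[N+:7]=[CH:3]c1ccc(Cl)cc1`, which bears N1, C3 and N7, and partner B is `C[C:8]1=[CH:6]C1`, which bears C6 and C8. In the product, C3 is joined to C8 and N1 to C6, so a five-membered ring containing both nitrogen atoms is fused to the three-membered carbon ring that partner B brings along. C8 carries the methyl group and C3 carries the chlorophenyl group.

The forecaster reasoned that the small unsaturated ring should be unusually eager to turn its two trigonal carbons into tetrahedral ones, and that part of this relief would already be felt on the way up. It thought the aryl group on C3 would temper the reactivity of that carbon a little, and it judged that the remote chlorine would matter only mildly. From this the forecaster expected a low barrier. On the two new bonds, the forecaster argued that the carbon-carbon contact would ordinarily be the tighter one, but it thought that the methyl group on C8 and the aryl group on C3 would get in each other's way. It therefore expected C3-C8 to remain somewhat tighter than N1-C6 at the saddle point. The forecaster inferred that a low barrier and a large release of heat should go with a saddle point lying close to the starting materials.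

The geometry comes first. In the optimised saddle point the reacting atoms form a ring of five atoms, and it shows a C3-C8 distance of 2.35 Å at the transition state. On that carbon-carbon contact, the forecast of 2.32 Å for C3-C8 is 0.03 Å shorter than the calculated value and counts as a hit. The other closing contact appears with an N1-C6 distance of 2.31 Å; the forecast of 2.45 Å for N1-C6 is 0.14 Å longer than the calculated value and counts as a hit. For scale, the finished ring has a C3-C8 distance of 1.53 Å at the product end of the path and an N1-C6 distance of 1.45 Å.

How far the bonding has moved is a separate question from distance, and for it a convention is needed: the bond orders are of Wiberg's kind, in the IAO basis and the charges are IAO charges, at B3LYP-D3(BJ)/def2-SVP. By that count C3-C8 has made 26% of its change in bond order at the transition state, and N1-C6 has made 25% of its change in bond order. Within the two partners the calculation finds a bond order of 1.59 for C8-C6 and a bond order of 2.29 for N1-N7. The charge that passes between the molecules is also recorded: partner A has given up 0.07 e of charge at the transition state. Regarding the place of the saddle point on the path, the blind forecast that the transition state would be early holds: the saddle point is early.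

The energies remain. For these, what follows is enthalpy at ωB97M-V/def2-TZVP on geometries from B3LYP-D3(BJ)/def2-SVP in the gas phase wherever nothing else is named, with each barrier counted from the separated molecules. The overall change is a -55.8 kcal/mol reaction energy in enthalpy between the separate, relaxed molecules of the two sides at ωB97M-V/def2-TZVP//B3LYP-D3(BJ)/def2-SVP in the gas phase. The climb to the saddle point is a barrier in enthalpy above the separated molecules at ωB97M-V/def2-TZVP//B3LYP-D3(BJ)/def2-SVP in the gas phase that comes to 12.3 kcal/mol. The blind forecast of 10.0 kcal/mol for the barrier in enthalpy above the separated molecules at ωB97M-V/def2-TZVP//B3LYP-D3(BJ)/def2-SVP in the gas phase lies 2.3 kcal/mol under the calculated value.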